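`O=c1o[cH:9][cH:6][cH:1][c:5]1C(F)(F)F.CS[C:4]#[C:2]C>>CS[C:4]1=[C:2](C)[C@:5]2(C(F)(F)F)C(=O)O[C@H:9]1[CH:6]=[CH:1]2`

`O=c1o[cH:9][cH:6][cH:1][c:5]1F.CS[C:4]#[C:2]C>>CS[C:4]1=[C:2](C)[C@:5]2(F)C(=O)O[C@H:9]1[CH:6]=[CH:1]2`

One class holds both reactions shown: taken from left to right as drawn, either one is a Diels-Alder reaction of a 2-pyrone with an alkyne.

Same in both: the left-hand side pairs a pyrone with one alkyne, and the alkyne carries a methylthio group on C4 and a methyl group on C2. The pyrone is a six-membered ring holding one ring oxygen with a carbonyl carbon beside it. Its remaining ring atoms run C5, C1, C6, C9, from the carbonyl carbon round to the ring oxygen. The right-hand side is a single bicyclic molecule: a six-membered carbon ring spanned by an ester bridge of one carbonyl carbon and one oxygen.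

New on the right-hand side: C5-C2 and C9-C4, the two bonds that form. No bond breaks as drawn. C5-C1 and C6-C9 drop to single bonds, C1-C6 rises to a double bond, and C2-C4 goes from a triple bond to a double bond.

One group is changed: the trifluoromethyl member has a trifluoromethyl group where the fluoro member has a fluoro group. Either way it sits directly on C5, on both sides, and C5 is one of the atoms that takes a new bond. On the left-hand side C5 is a pyrone ring carbon next to the carbonyl carbon. On the right-hand side C5 is a bridgehead, bonded to the changed group, C2, C1 and the carbonyl carbon, and C9 is the other bridgehead.

Structures are not part of the comparison: reactants and products are the gas-phase ones in both media; the four reaction energies are electronic energies, computed at B3LYP-D3(BJ)/def2-SVP; which member has the lower, that is the more negative, reaction energy is said only for differences above 1.0 kcal/mol; both reaction energies are defined alike: the difference between the separate, relaxed molecules of the two sides, with the left-hand side subtracted.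

In the gas phase the trifluoromethyl member shows a reaction energy of -37.3 kcal/mol, the fluoro member one of -38.8 kcal/mol; the two differ by 1.5 kcal/mol, with the fluoro member the lower.

The trifluoromethyl member's reaction energy in a conductor-like polarizable continuum model of toluene amounts to -35.6 kcal/mol, the fluoro member's to -37.7 kcal/mol, so that the fluoro member lies 2.1 kcal/mol lower.

The difference, the fluoro member's reaction energy less the trifluoromethyl member's, is what a formal exchange would cost or give: the fluoro member's reaction forwards together with the trifluoromethyl member's backwards.

As the medium changes, the trifluoromethyl member's reaction energy shifts by +1.7 kcal/mol, the fluoro member's by +1.1 kcal/mol; that takes the difference from -1.5 kcal/mol to -2.1 kcal/mol: a change of 0.6 kcal/mol.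

The count for this class covers 533 pairs built from 315 reactions: the median sizes are 1.1 kcal/mol for the shift of a reaction energy and 0.3 kcal/mol for the change of a difference; in eight pairs out of ten the change stays at 0.5 kcal/mol or less; for the 414 pairs that can be ranked in the gas phase, the ranking in the conductor-like model of toluene is the same in 395, reversed in none and too close to call in 19; that count includes this pair.

If a further pair from the class is to be judged, the difference in the gas phase serves as the estimate in the conductor-like model of toluene, to within 0.5 kcal/mol eight times out of ten; the ranking is kept in 395 of 414 ranked pairs; one reaction energy alone shifts by 1.1 kcal/mol in the median, at least double the 0.3 kcal/mol of a difference; whether the continuum model is right in itself, these counts do not say.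

Held against that rule, this pair's difference changes by 0.6 kcal/mol, outside the rule's 0.5 kcal/mol; the ranking is the same both times: the fluoro member lies lower in the gas phase and in the conductor-like model of toluene.

How often such an estimate holds was counted on some computed cases of the class; for further cases it may hold less often.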